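`COC(=O)c1ccc([C:5]#[N+:6][CH-:1][C:8](C)=[CH2:4])cc1>>COC(=O)c1ccc([C:5]2=[N:6][CH:1]=[C:8](C)[CH2:4]2)cc1`

`C[C:8](=[CH2:4])[CH-:1][N+:6]#[C:5]CC#N>>C[C:8]1=[CH:1][N:6]=[C:5](CC#N)[CH2:4]1`

The pair shown is made of two reactions of a single class: from left to right as drawn, a 1,5-electrocyclisation of a C-vinyl nitrile ylide each time.

The one change between the two structures is the group on C5: the 4-(methoxycarbonyl)phenyl member has a substituted benzene ring there, and the cyanomethyl member has a methylene carbon bearing a cyano group. The left-hand side of each member is an open chain with two formal charges. C5 is triple-bonded to N6, which bears the plus charge; N6 is joined to C1, which bears the minus charge; and C1 is joined to C8, which carries a methyl group and is double-bonded to the end carbon C4. The right-hand side of each member is an uncharged five-membered ring with one nitrogen in it. C5-C4 is the new bond that closes this ring. C1-C8 rises to a double bond, and C8-C4 drops to a single bond. C5-N6 is drawn triple on the left-hand side and double on the right-hand side. No pair of atoms bonded on the left-hand side comes apart on the right-hand side. On both sides, the changed group is attached directly to C5, an atom whose bonds change. In the 4-(methoxycarbonyl)phenyl member, the ester group stands on the benzene ring carbon opposite the one bonded to C5. In the cyanomethyl member, the cyano group stands on the methylene carbon, which is the atom next to C5.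

A reaction energy is, for both members, the difference between the reactant and the product, each at its lowest located minimum, left-hand side subtracted from right-hand side; neither the level nor the medium changes: each number is a reaction energy at B3LYP-D3(BJ)/def2-SVP in the gas phase; structures are not part of the comparison: reactants and products are those of B3LYP-D3(BJ)/def2-SVP, and so are the harmonic frequencies; lower means further towards the negative; at 1.0 kcal/mol or less apart, two reaction energies are too close to call; free energy is meant at 298.15 K, with each molecule as an ideal gas at 1 atm.

For the reaction energy in electronic energy the calculation returns -43.3 kcal/mol for the 4-(methoxycarbonyl)phenyl member and -41.0 kcal/mol for the cyanomethyl member, so that the 4-(methoxycarbonyl)phenyl member lies 2.3 kcal/mol lower.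

The 4-(methoxycarbonyl)phenyl member has a reaction energy of -39.4 kcal/mol in free energy, the cyanomethyl member one of -38.1 kcal/mol: a difference of 1.3 kcal/mol, and the 4-(methoxycarbonyl)phenyl member lies lower.

The difference, the cyanomethyl member's reaction energy less the 4-(methoxycarbonyl)phenyl member's, is itself a reaction energy: that of a formal exchange, the cyanomethyl member's reaction run forwards and the 4-(methoxycarbonyl)phenyl member's run backwards.

The 4-(methoxycarbonyl)phenyl member's reaction energy shifts by +3.9 kcal/mol between electronic energy and free energy; the cyanomethyl member's shifts by +2.9 kcal/mol; the difference reads +2.3 kcal/mol in electronic energy and +1.3 kcal/mol in free energy and so changes by 1.0 kcal/mol.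

For this class the count runs over 112 pairs, which draw on 98 reactions: by size, reaction energies shift by 3.9 kcal/mol in the median and differences change by 0.6 kcal/mol; eight in ten differences change by no more than 1.1 kcal/mol; ranking is possible in electronic energy for 81 pairs: in free energy the ranking comes out the same in 78, opposite in none, too close to call in 3; this pair was itself counted.

In the case of one more pair from this class, the difference in free energy can be put equal to the one in electronic energy, a rule that is off by 1.1 kcal/mol or less eight times out of ten; in 78 of the 81 ranked pairs the lower member stays the same; for a single reaction energy the median shift is 3.9 kcal/mol, two times the difference's 0.6 kcal/mol or more; whether the harmonic treatment is right in itself, these counts do not say.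

For this pair the rule is off by 1.0 kcal/mol, a miss within the 1.1 kcal/mol that covers eight pairs in ten; and the 4-(methoxycarbonyl)phenyl member keeps the lower reaction energy from electronic energy to free energy.

How often such an estimate holds was counted on some computed cases of the class; for further cases it may hold less often.

With the geometries unchanged, a better level, ωB97M-V/def2-TZVP, gives electronic reaction energies of -51.0 kcal/mol for the 4-(methoxycarbonyl)phenyl member and -48.9 kcal/mol for the cyanomethyl member.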